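`C[C:4](C)([CH:7]=O)[CH:1]=[C:9]=O`

Notes to self. The bonds change inside a ring of four reacting atoms at the saddle point: C4, C7, C1 and C9. The whole step reads `C[C:4](C)([CH:7]=O)[CH:1]=[C:9]=O>>C[C:4]1(C)[C:9](=O)[CH:1]1[CH:7]=O`.

Start from the reactant `C[C:4](C)([CH:7]=O)[CH:1]=[C:9]=O`. C4 is the quaternary carbon: it carries two methyl groups, the aldehyde carbon C7 and the ketene carbon C1. C1 is joined on to C9, the carbonyl carbon of the ketene. In the product `C[C:4]1(C)[C:9](=O)[CH:1]1[CH:7]=O` C4, C9 and C1 sit in a three-membered ring, and the aldehyde group now hangs on C1.

The bookkeeping: C4-C9 forms, and that is the bond which makes the ring of the product. C7-C1 forms while C4-C7 breaks, which moves the aldehyde group from C4 over to C1. C1-C9 drops to a single bond. Two bonds form and one breaks in the same step.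

The saddle point and the minima on both sides were optimised at B3LYP-D3(BJ)/def2-SVP, and every other level named below is a single point on those geometries.

Questions to keep open. How high is the barrier at the geometry's own level? How much of it belongs to the dispersion term? What do the other levels give for it, and where does the product end lie?

Convention for the energies: what follows is electronic energy at B3LYP-D3(BJ)/def2-SVP in the gas phase wherever nothing else is named, with each barrier counted from the minimum at the reactant end of the path.

At the geometry's own level the calculation finds a barrier in electronic energy above the minimum at the reactant end of the path at B3LYP-D3(BJ)/def2-SVP in the gas phase that comes to 68.5 kcal/mol. The two ends of the path are separated by a reaction energy of 16.8 kcal/mol in electronic energy between the minima at the two ends of the path at B3LYP-D3(BJ)/def2-SVP in the gas phase.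

Now the same name with the dispersion term left off. On the same geometries there is a barrier in electronic energy above the minimum at the reactant end of the path at B3LYP/def2-SVP//B3LYP-D3(BJ)/def2-SVP in the gas phase that comes to 68.6 kcal/mol. On the term itself, at B3LYP-D3(BJ)/def2-SVP, in electronic energy, the D3(BJ) dispersion term moves the barrier, counted from the minimum at the reactant end of the path, by 0.1 kcal/mol, which counts as about the same. For the product end there is a reaction energy of 15.8 kcal/mol in electronic energy between the minima at the two ends of the path at B3LYP/def2-SVP//B3LYP-D3(BJ)/def2-SVP in the gas phase.

Next level. On those geometries the step comes with a barrier in electronic energy above the minimum at the reactant end of the path at M06-2X/def2-TZVP//B3LYP-D3(BJ)/def2-SVP in the gas phase that comes to 67.6 kcal/mol. As for the shift, set against B3LYP-D3(BJ)/def2-SVP, M06-2X/def2-TZVP//B3LYP-D3(BJ)/def2-SVP moves the barrier, counted from the minimum at the reactant end of the path, by 0.9 kcal/mol, which counts as about the same, both in electronic energy in the gas phase. The computed product end comes with a reaction energy of 18.0 kcal/mol in electronic energy between the minima at the two ends of the path at M06-2X/def2-TZVP//B3LYP-D3(BJ)/def2-SVP in the gas phase.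

Final level on my list. On the same geometries the step gets a barrier in electronic energy above the minimum at the reactant end of the path at ωB97M-V/def2-TZVP//B3LYP-D3(BJ)/def2-SVP in the gas phase that comes to 69.1 kcal/mol. The product end gets a reaction energy of 18.2 kcal/mol in electronic energy between the minima at the two ends of the path at ωB97M-V/def2-TZVP//B3LYP-D3(BJ)/def2-SVP in the gas phase. As for the shift of the barrier, set against B3LYP-D3(BJ)/def2-SVP, ωB97M-V/def2-TZVP//B3LYP-D3(BJ)/def2-SVP moves the barrier, counted from the minimum at the reactant end of the path, by 0.6 kcal/mol, which counts as about the same, both in electronic energy in the gas phase.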